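Student: If I heat this tert-butyl imino-aldehyde in my head, which bonds go, in what sequence, and how high is the climb?

Let us begin with what the drawing shows. The reactant is `[H]/N=[C:8](\[CH:5]=[O:6])[C:2](C)(C)[CH3:9]`. C8 is the imine carbon. It carries on one side the formyl group, made of C5 and O6, and on the other side the quaternary carbon C2. C2 bears three methyl groups, and one of them is C9 with the hydrogen H9. Count along the chain from H9 through C9, C2, C8 and C5 to O6: that makes six atoms, and these six form the ring of the transition state. The products are `[CH2:9]=[C:2](C)C` and `N=[C:8]=[CH:5][OH:6]`. To get there, O6-H9 forms, C9-H9 breaks and C2-C8 breaks. C2-C9 rises to a double bond, C8-C5 rises to a double bond, and C5-O6 drops to a single bond.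

Now to what somebody would say from the structures alone. The forecaster pictured a single pericyclic event with one transition state and no intermediate. The forecaster reasoned that breaking a carbon-carbon and a carbon-hydrogen bond in one motion should be costly. It thought that the methyl groups on C2, the conjugated imine and formyl groups, and an oxygen as the landing place for the hydrogen would ease the climb. On the sequence, the forecaster argued that the oxygen lone pair should take up the hydrogen readily, so that the hydrogen transfer would come ahead of the cleavage of the heavier carbon-carbon bond. The transition state was expected to sit about midway between reactant and products.

Before we walk the path, two conventions: energies are given in electronic energy at B3LYP-D3(BJ)/def2-SVP in the gas phase, unless something else is named, and a barrier is counted from the minimum at the reactant end of the path, and by bond order is meant the Wiberg bond order in the IAO basis.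

Look at the three bonds of the ring that form or break, at a point on the way up: at 25% of the stretch of the path in which the bonds change the electronic energy at B3LYP-D3(BJ)/def2-SVP in the gas phase is 43.0 kcal/mol above the minimum at the reactant end of the path, with O6-H9 at 1.86 Å (bond order 0.04), C9-H9 at 1.10 Å (0.90), C2-C8 at 2.02 Å (0.67). Keep your eye on the hydrogen between its two partners, and on the gap between C2 and C8, as we go on toward the top.

Where is the top? In the calculation, the transition state lies at 71% of the stretch of the path in which the bonds change. For its height the calculation gives a 65.0 kcal/mol barrier in electronic energy above the minimum at the reactant end of the path at B3LYP-D3(BJ)/def2-SVP in the gas phase, and beside it stands a 72.8 kcal/mol barrier in electronic energy above the minimum at the reactant end of the path at ωB97M-V/def2-TZVP//B3LYP-D3(BJ)/def2-SVP in the gas phase. On the height: the blind forecast of 40.0 kcal/mol for the barrier in electronic energy above the minimum at the reactant end of the path at B3LYP-D3(BJ)/def2-SVP in the gas phase came out 25.0 kcal/mol too low.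

Just past the top, look again at where H9 stands: at 75% of the stretch of the path in which the bonds change the electronic energy at B3LYP-D3(BJ)/def2-SVP in the gas phase is 63.8 kcal/mol above the minimum at the reactant end of the path, with O6-H9 at 1.22 Å (bond order 0.46), C9-H9 at 1.37 Å (0.41), C2-C8 at 2.61 Å (0.14).

How do the three bonds compare in their timing? For the carbon-carbon bond, C2-C8 reaches half of its change at 43% of the stretch of the path in which the bonds change. For the two bonds to the hydrogen, C9-H9 reaches half of its change at 73% of that stretch, and O6-H9 reaches half of its change at 74% of that stretch. On the sequence: the blind forecast that O6-H9 would change before C2-C8 along the path does not hold: along the path O6-H9 lags behind C2-C8.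

On the place of the transition state: the forecast that the transition state would be central holds: judged by how far the bond changes have come, the transition state is central.

On the shape of the path: the forecast that the path would run in one stage holds: the path runs in one stage.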